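Exam question: follow the step `O=[c:1]1[o:3][c:2](-c2ccc(C3CCC3)s2)[n:4][s:7]1>>O=[C:1]=[O:3].c1cc([C:2]#[N+:4][S-:7])sc1C1CCC1` along its path, name the bonds that change, and give the height of its barrier.

The answer starts from the reactant `O=[c:1]1[o:3][c:2](-c2ccc(C3CCC3)s2)[n:4][s:7]1`, whose core is a five-membered ring. Its ring atoms are C1, O3, C2, N4 and S7. C1 carries the carbonyl oxygen and stands between O3 and S7. C2 stands between O3 and N4 and carries a thiophene ring, and that thiophene ring bears a cyclobutyl group on the other carbon next to its sulfur. N4 and S7 are neighbours in the ring.

The products as drawn are `O=[C:1]=[O:3]` and `[S-:7][N+:4]#[C:2]c1ccc(C2CCC2)s1`. Carbon dioxide holds C1, O3 and the carbonyl oxygen. The other product holds C2, N4 and S7 in an open chain on the thiophene ring, with a formal positive charge on N4 and a formal negative charge on S7. The thiophene ring and the cyclobutyl group are drawn alike on both sides of the arrow. C2 keeps the thiophene ring and N4, and N4 keeps S7. Comparing the two sides, C2-O3 and S7-C1 are the two bonds that break. In the drawing, C2 and N4 end up joined by a triple bond, and C1 and O3 by a double bond. The step drawn here, read from left to right, is a loss of carbon dioxide from a 1,3,4-oxathiazol-2-one to a nitrile sulfide.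

To follow the path, energies and bond orders are needed. What follows is electronic energy at B3LYP-D3(BJ)/def2-SVP in the gas phase wherever nothing else is named, with each barrier counted from the minimum at the reactant end of the path. The bond orders are of Wiberg's kind, in the IAO basis.

The bonds to look at are C2-O3 and S7-C1. At 26% of the stretch of the path in which the bonds change the electronic energy at B3LYP-D3(BJ)/def2-SVP in the gas phase is 26.0 kcal/mol above the minimum at the reactant end of the path, with C2-O3 at 1.78 Å (bond order 0.61), S7-C1 at 2.01 Å (0.78).

Where does the transition state lie? The transition state lies at 49% of the stretch of the path in which the bonds change.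

How high is that transition state? The calculation gives a barrier in electronic energy above the minimum at the reactant end of the path at B3LYP-D3(BJ)/def2-SVP in the gas phase that comes to 33.6 kcal/mol. Beside it stands a barrier in electronic energy above the minimum at the reactant end of the path at ωB97M-V/def2-TZVP//B3LYP-D3(BJ)/def2-SVP in the gas phase that comes to 41.6 kcal/mol.

Which of the two breaking bonds has come further at the transition state? C2-O3 is further along than S7-C1 at the transition state.

Do the two bonds change at one moment or one after the other along the path? Along the path C2-O3 changes before S7-C1. The path runs in one stage.

C2-O3 and S7-C1 are the bonds to read again past the transition state. At 96% of the stretch of the path in which the bonds change the electronic energy at B3LYP-D3(BJ)/def2-SVP in the gas phase is 19.6 kcal/mol above the minimum at the reactant end of the path, with C2-O3 at 2.46 Å (bond order 0.02), S7-C1 at 2.68 Å (0.11). At 96% of that stretch the path is not yet at its end: the energy there lies 11.8 kcal/mol above the minimum at the product end of the path. The step comes with a 7.8 kcal/mol reaction energy in electronic energy between the minima at the two ends of the path at B3LYP-D3(BJ)/def2-SVP in the gas phase. On the same geometries the more reliable ωB97M-V/def2-TZVP gives this step a reaction energy of +17.6 kcal/mol.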